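Three bonds have to be made or broken in `CC(C)C[C:1]1=[CH:3][CH2:5][C:7](C)=[CH:11][CH2:8]1>>CC(C)C[c:1]1[cH:8][cH:11][c:7](C)[cH:5][cH:3]1.[H][H]`: H8-H5, H8-C8 and C5-H5. The step drawn here, read from left to right, is a loss of dihydrogen from a cyclohexa-1,4-diene to an arene. The reactant is a six-membered carbon ring, read round as C1, C3, C5, C7, C11, C8. C3-C1 and C11-C7 are its two double bonds, and C5-C3, C7-C5, C8-C11 and C8-C1 are single. C5 and C8 are the ring's two methylene carbons, linked through C3 and C1 on one side and through C7 and C11 on the other. Each carries two hydrogens: H5 is one of those on C5, and H8 is one of those on C8. Neither reacting carbon bears a substituent other than hydrogen. C1 carries an isobutyl group and C7 a methyl group, while C3 and C11 carry one hydrogen each. C5-H5 breaks, H8-C8 breaks, and H5 and H8 leave as dihydrogen through the new H8-H5 bond. The organic product `C[c:7]1[cH:11][cH:8][c:1](CC(C)C)[cH:3][cH:5]1` has a new benzene ring, in which C5 and C8 each bear one hydrogen. Geometries from B3LYP-D3(BJ)/def2-SVP; on them electronic energies in the gas phase, barriers from the reactant at its lowest located minimum. The barrier of this step: 46.4 kcal/mol at B3LYP-D3(BJ)/def2-SVP; 47.0 kcal/mol at B3LYP-D3(BJ)/def2-TZVP; the move, +0.6 kcal/mol. That move has a median of +0.4 kcal/mol in its class (100 steps computed alike) and runs from +0.2 kcal/mol to +0.6 kcal/mol in eight of ten: this step lies at the upper edge of that span. For a next step computed alike expect the barrier at B3LYP-D3(BJ)/def2-TZVP within 0.2 kcal/mol of its barrier at B3LYP-D3(BJ)/def2-SVP plus the class's median: of the steps counted, eight of ten or more bear that out. 0.6 kcal/mol is this step's miss with nothing added, 0.2 kcal/mol its miss with the median added (46.4 kcal/mol gives 46.8 kcal/mol, against 47.0 kcal/mol at B3LYP-D3(BJ)/def2-TZVP); the second is within the allowance. This step is one of the 100 steps counted.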